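`[Cl:4][C:3][Cl:5].CC(C)(C)OC[C:7]#[CH:6]>>CC(C)(C)OC[C:7]1=[CH:6][C:3]1([Cl:4])[Cl:5]`

`[Cl:4][C:3][Cl:5].FC(F)C[C:7]#[CH:6]>>FC(F)C[C:7]1=[CH:6][C:3]1([Cl:4])[Cl:5]`

Taken from left to right as drawn, the one reaction is an addition of a singlet carbene to an alkyne (a cyclopropene forms) and so is the other.

Both reactions share one partner on the left-hand side, a carbene whose carbon C3 carries the two chlorine atoms Cl4 and Cl5. Both also share the reacting unit of the other partner, a terminal alkyne with the triple bond C6-C7, in which C6 bears one hydrogen and C7 bears a methylene carbon. On the right-hand side of each reaction stands one molecule, built on a three-membered ring of C3, C6 and C7. Two bonds are new there, C3-C6 and C3-C7, the same two in the tert-butoxy member and the difluoromethyl member. C6-C7, triple on the left-hand side, is drawn double on the right-hand side. No drawn bond is gone from either reaction. The one group that is changed hangs on the methylene carbon: in the tert-butoxy member that carbon carries a tert-butoxy group through its oxygen atom, in the difluoromethyl member a difluoromethyl group. On each side of each reaction the group stands one carbon away from C7, on no atom whose bonds change, and on the right-hand side the methylene carbon lies outside the ring.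

Gas phase and electronic energy are common to the four reaction energies; reaction energies are ranked with their signs, the more negative being the lower, and not ranked at 1.0 kcal/mol or less apart; either member's reaction energy is a difference between the separate, relaxed molecules of the two sides: right-hand side less left-hand side; reactants and products keep the structures optimised at B3LYP-D3(BJ)/def2-SVP, at whichever level their energy is computed. Taken at B3LYP/def2-SVP, the reaction energy is -68.3 kcal/mol in the tert-butoxy member's case and -66.3 kcal/mol in the difluoromethyl member's; the tert-butoxy member's reaction energy is the lower of the two, by 2.0 kcal/mol. At B3LYP-D3(BJ)/def2-SVP the reaction energy of the tert-butoxy member is -73.9 kcal/mol and that of the difluoromethyl member -71.7 kcal/mol, so that the tert-butoxy member lies 2.2 kcal/mol lower. The difference, the difluoromethyl member's reaction energy less the tert-butoxy member's, is what a formal exchange would cost or give: the difluoromethyl member's reaction forwards together with the tert-butoxy member's backwards. The step from B3LYP/def2-SVP to B3LYP-D3(BJ)/def2-SVP changes the reaction energy of the tert-butoxy member by -5.6 kcal/mol and that of the difluoromethyl member by -5.4 kcal/mol; that takes the difference from +2.0 kcal/mol to +2.2 kcal/mol: a change of 0.2 kcal/mol. From 135 reactions of this class 177 pairs were formed and counted: by size, reaction energies shift by 4.7 kcal/mol in the median and differences change by 0.4 kcal/mol; eight in ten differences change by no more than 1.0 kcal/mol; a lower member can be named at B3LYP/def2-SVP in 55 pairs: at B3LYP-D3(BJ)/def2-SVP the same member is lower in 42, the other in 1, and the call is too close in 12; that count includes this pair. On a further pair from this class, estimate the difference at B3LYP-D3(BJ)/def2-SVP by the one at B3LYP/def2-SVP; eight times out of ten the two lie within 1.0 kcal/mol; the lower member stays the lower in 42 of 55 pairs that can be ranked; one reaction energy alone shifts by 4.7 kcal/mol in the median, at least double the 0.4 kcal/mol of a difference; agreement between the two settings is counted; the accuracy of either level is a separate matter. Carried over unchanged, this pair's difference would be off by 0.2 kcal/mol, within the 1.0 kcal/mol allowed; and the tert-butoxy member keeps the lower reaction energy from B3LYP/def2-SVP to B3LYP-D3(BJ)/def2-SVP.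

How often such an estimate holds was counted on some computed cases of the class; for further cases it may hold less often.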